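Two bonds have to break and none has to form in `C1COC([C@:7]23[N:6]=[N:4][C@H:1]([N:10]=[N:2]2)[CH:8]=[CH:5]3)O1>>C1COC([c:7]2[n:6][n:4][cH:1][cH:8][cH:5]2)O1.[N:2]#[N:10]`: C1-N10 and N2-C7. As drawn, from left to right, this step is a retro-Diels-Alder loss of dinitrogen from the bicyclic adduct of an azine and an alkyne. What exactly does that ask of the structures? Read the labels one at a time. In the reactant, C1 and C7 are the two carbons that carry the bridge of N10 and N2. The same two carbons also belong to a six-membered ring, which runs through C1, N4, N6, C7, C5 and C8. With C1-N10 and N2-C7 gone, N10 and N2 leave as a molecule of their own, and the ring of six stays behind as the ring of the product. N6-N4 and C8-C5 are bonds of that ring, and their atoms stay joined on both sides of the arrow. C1, C8 and C5 each carry one hydrogen on both sides as well. The ring with two oxygens, attached to C7 through the carbon between those oxygens, stands unchanged in reactant and product.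

The drawing gives the atoms and their connections and stops there. How high is the barrier to this loss? And how much does that number differ from one level of theory to another? A barrier is always a barrier at some level, and a careful reader asks which one. The saddle point and the minima on both sides were optimised at B3LYP-D3(BJ)/def2-SVP, and every other level here is a single point on those structures. Unless something else is named, barriers are counted from the minimum at the reactant end of the path and given in electronic energy, in the gas phase, at B3LYP-D3(BJ)/def2-SVP.

What happens if only the basis set is exchanged? Going from B3LYP-D3(BJ)/def2-SVP to B3LYP-D3(BJ)/6-31G(d)//B3LYP-D3(BJ)/def2-SVP, in electronic energy in the gas phase, moves the barrier, counted from the minimum at the reactant end of the path, by 0.1 kcal/mol: the two values count as about the same. And if the functional is exchanged while the basis set stays? Going from B3LYP-D3(BJ)/def2-SVP to ωB97X-D/def2-SVP//B3LYP-D3(BJ)/def2-SVP, in electronic energy in the gas phase, raises the barrier, counted from the minimum at the reactant end of the path, by 1.5 kcal/mol. And with both exchanged? Going from B3LYP-D3(BJ)/def2-SVP to ωB97X-D/def2-TZVP//B3LYP-D3(BJ)/def2-SVP, in electronic energy in the gas phase, raises the barrier, counted from the minimum at the reactant end of the path, by 1.1 kcal/mol.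

A shift is a difference, and a sceptic wants the values that stand behind it, taken in the same order. The level of the geometry itself gives the step a barrier that comes to 1.2 kcal/mol in electronic energy above the minimum at the reactant end of the path at B3LYP-D3(BJ)/def2-SVP in the gas phase. With the other basis set of that functional, the step shows a barrier that comes to 1.1 kcal/mol in electronic energy above the minimum at the reactant end of the path at B3LYP-D3(BJ)/6-31G(d)//B3LYP-D3(BJ)/def2-SVP in the gas phase. The exchange of functional brings a barrier that comes to 2.7 kcal/mol in electronic energy above the minimum at the reactant end of the path at ωB97X-D/def2-SVP//B3LYP-D3(BJ)/def2-SVP in the gas phase. The last of the four levels leaves the step with a barrier that comes to 2.3 kcal/mol in electronic energy above the minimum at the reactant end of the path at ωB97X-D/def2-TZVP//B3LYP-D3(BJ)/def2-SVP in the gas phase.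

One question remains open: what separates the two ends of the path at each of these levels? The order of levels stays as it was. The level of the geometry has a reaction energy of -62.9 kcal/mol in electronic energy between the minima at the two ends of the path at B3LYP-D3(BJ)/def2-SVP in the gas phase. Next stands a reaction energy of -60.8 kcal/mol in electronic energy between the minima at the two ends of the path at B3LYP-D3(BJ)/6-31G(d)//B3LYP-D3(BJ)/def2-SVP in the gas phase. Then comes a reaction energy of -62.2 kcal/mol in electronic energy between the minima at the two ends of the path at ωB97X-D/def2-SVP//B3LYP-D3(BJ)/def2-SVP in the gas phase. The list closes with a reaction energy of -64.4 kcal/mol in electronic energy between the minima at the two ends of the path at ωB97X-D/def2-TZVP//B3LYP-D3(BJ)/def2-SVP in the gas phase.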